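Here is the one change, class: the aldehyde `O=CCc1ccc(F)cc1` is swapped for the aldehyde `O=CCF`. What differs? The methylene carbon bonded to the aldehyde carbon carries a 4-fluorophenyl group in one member and a fluoro group in the other. Nothing else in the two reactions differs, and the molecule that meets the aldehyde, `C[C:2](=[CH2:6])[C:3](F)=[CH2:7]`, is common to both.

Now read the whole reaction, drawn for the 4-fluorophenyl member: `C[C:2](=[CH2:6])[C:3](F)=[CH2:7].Fc1ccc(C[CH:4]=[O:8])cc1>>C[C:2]1=[C:3](F)[CH2:7][C@@H:4](Cc2ccc(F)cc2)[O:8][CH2:6]1`. Two bonds form, C7-C4 and C6-O8, and the product holds a ring of six atoms. C4-O8 drops to a single bond, C7-C3 and C2-C6 drop to single bonds, and C3-C2 rises to a double bond.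

Where does the changed group sit? It stands on no reacting atom: one carbon lies between it and C4, where a new bond forms. That leaves two open questions. What does the swap do to the barrier? And what does it do to each new bond at the transition state?

Take the barrier. Unless the sentence names something else, read every energy as electronic energy at ωB97M-V/def2-TZVP on geometries from B3LYP-D3(BJ)/def2-SVP in the gas phase and every barrier as measured from the separated molecules. For this pair, from the fluoro member to the 4-fluorophenyl member the barrier in electronic energy above the separated molecules at ωB97M-V/def2-TZVP//B3LYP-D3(BJ)/def2-SVP in the gas phase goes up by 1.2 kcal/mol, from 21.6 kcal/mol to 22.8 kcal/mol.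

Now the transition states. In each member the reacting atoms form a ring of six atoms, and the shape is endo. You begin with C7-C4, the bond on C4, with the changed group one carbon away from C4. Then you turn to C6-O8, at the other end of the ring. The bond orders are of Wiberg's kind, in the IAO basis, at B3LYP-D3(BJ)/def2-SVP. Which of the two has come further? C7-C4 is further along than C6-O8 at the transition state of the fluoro member, and at the transition state of the 4-fluorophenyl member, C7-C4 is further along than C6-O8.

Set the two members side by side. How long are the forming bonds, how far have they come, and how evenly? The two members are about the same in the C7-C4 distance, the C6-O8 distance, the mean share of their change in bond order that the two forming bonds have made and the synchronicity, all at the transition state. And where on the path does the saddle point stand? The transition state is central in both members.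

Where does the step end? The reaction energy in electronic energy between the separate, relaxed molecules of the two sides at ωB97M-V/def2-TZVP//B3LYP-D3(BJ)/def2-SVP in the gas phase for the fluoro member, -30.3 kcal/mol, is lower than that for the 4-fluorophenyl member, -29.2 kcal/mol.

Now set the barrier you saw above beside this one: the barrier in electronic energy above the separated molecules at B3LYP-D3(BJ)/def2-SVP in the gas phase for the fluoro member, 15.2 kcal/mol, and that for the 4-fluorophenyl member, 15.3 kcal/mol, are about the same.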